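Notes on the fork, starting from what is drawn. `CCC(=O)c1ccc([C:7]#[N+:2][S-:4])cc1` has three reacting atoms in a row: C7 triple-bonded to N2, and N2 bonded to S4, with a formal plus on N2 and a formal minus on S4. C7 carries the benzene ring, and across that ring sits the propanoyl ketone. N2 and S4 carry nothing else. The partner, `[CH:9]#[C:8]Br`, is a carbon-carbon triple bond with unlike ends: C8 bears the bromine and C9 bears the hydrogen. Both alkyne carbons are reacting atoms, so the bromine stands directly on one end of the new ring.

Only the orientation separates the two paths. Either way the product has a five-membered ring holding nitrogen, sulfur and three carbons. On the substituted carbon at carbon path, C7-C8 forms and S4-C9 forms, leading to `CCC(=O)c1ccc(-[c:7]2[n:2][s:4][cH:9][c:8]2Br)cc1`, with bromine on the ring carbon bonded to C7. On the substituted carbon at sulfur path, C7-C9 forms and S4-C8 forms, leading to `CCC(=O)c1ccc(-[c:7]2[cH:9][c:8](Br)[s:4][n:2]2)cc1`, with bromine on the ring carbon bonded to S4. The labelled reactions are `CCC(=O)c1ccc([C:7]#[N+:2][S-:4])cc1.Br[C:8]#[CH:9]>>CCC(=O)c1ccc(-[c:7]2[n:2][s:4][cH:9][c:8]2Br)cc1` and `CCC(=O)c1ccc([C:7]#[N+:2][S-:4])cc1.Br[C:8]#[CH:9]>>CCC(=O)c1ccc(-[c:7]2[n:2][s:4][c:8](Br)[cH:9]2)cc1`.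

Which orientation should come with the lower barrier? The forecaster expected that the substituted carbon at sulfur path would have the lower barrier. It reasoned that the long, soft contact between sulfur and C8 would tolerate the bromine. It thought that the polarizable halogen would gain some stabilization from the electron-rich sulfur. The hydrogen end of the alkyne would slip in beside the aryl ring on C7. The opposite orientation would place bromine beside that ring in a compact carbon-carbon contact, and that should cost some energy.

Barriers are counted from the separated molecules; unless something else is named they are given in electronic energy, in the gas phase, at ωB97M-V/def2-TZVP//B3LYP-D3(BJ)/def2-SVP. On the choice of orientation, the blind forecast that the substituted carbon at sulfur path would have the lower barrier does not hold: the barrier in electronic energy above the separated molecules at ωB97M-V/def2-TZVP//B3LYP-D3(BJ)/def2-SVP in the gas phase on the substituted carbon at carbon path, 12.2 kcal/mol, and that on the substituted carbon at sulfur path, 11.9 kcal/mol, are about the same.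

The barrier in electronic energy above the separated molecules at ωB97M-V/def2-TZVP//B3LYP-D3(BJ)/def2-SVP in the gas phase of the substituted carbon at sulfur path and that of the substituted carbon at carbon path lie 0.3 kcal/mol apart, which counts as about the same. For the fork itself, the substituted carbon at sulfur path and the substituted carbon at carbon path lie too close to name a winner. Now the products. The reaction energy in electronic energy between the separate, relaxed molecules of the two sides at ωB97M-V/def2-TZVP//B3LYP-D3(BJ)/def2-SVP in the gas phase on the substituted carbon at carbon path, -90.9 kcal/mol, and that on the substituted carbon at sulfur path, -91.4 kcal/mol, are about the same.

Next, the saddle points, one at a time. Bond orders are Wiberg bond orders in the IAO basis, at B3LYP-D3(BJ)/def2-SVP. Take the path that puts bromine on the carbon bonded to C7: C7-C8 has covered 17% of the way to its product bond order at the transition state of the substituted carbon at carbon path, and S4-C9 has covered 21% of the way to its product bond order. Comparing that pair, at the transition state of the substituted carbon at carbon path, S4-C9 and C7-C8 are about equally far along.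

Then the path that puts bromine on the carbon bonded to S4: C7-C9 has covered 18% of the way to its product bond order at the transition state of the substituted carbon at sulfur path, and S4-C8 has covered 17% of the way to its product bond order. For this pair, at the transition state of the substituted carbon at sulfur path, C7-C9 and S4-C8 are about equally far along.

As for position along the reaction coordinate, the transition state is early in both paths. Setting the two saddle points side by side, the mean share of their change in bond order that the two forming bonds have made at the transition state of the substituted carbon at carbon path, 19%, and that at the transition state of the substituted carbon at sulfur path, 18%, are about the same. The balance between the forming bonds is the next question, and here the synchronicity at the transition state of the substituted carbon at carbon path, 0.90, is smaller than that at the transition state of the substituted carbon at sulfur path, 0.99.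

One more look at the barriers, using the energies that come with the optimised structures: the barrier in electronic energy above the separated molecules at B3LYP-D3(BJ)/def2-SVP in the gas phase on the substituted carbon at carbon path, 9.2 kcal/mol, is higher than that on the substituted carbon at sulfur path, 8.1 kcal/mol.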